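`[Br-:4].C/C=C/[CH2:2][Br:1]`

Two bonds change in this step: Br4-C2 forms and C2-Br1 breaks. Partner A is `[Br-]`, which bears Br4, and partner B is `C/C=C/CBr`, which bears Br1 and C2. In `C/C=C/[CH2:2][Br:1]` the carbon C2 is a methylene group that carries Br1 and is attached to one end of a carbon-carbon double bond; the other end of that double bond bears a methyl group. The bromide ion brings a formal negative charge and the departing Br1 takes one away, and the product `C/C=C/CBr` has the same drawn structure as the starting bromide. Several questions are open. How long are the two carbon-bromine contacts at the saddle point? The optimised structure has 2.78 Å for Br4-C2 and 2.78 Å for C2-Br1 at the transition state, beside C2-Br1 measuring 2.03 Å at the reactant end of the path. Do the three reacting atoms stand on a line? The geometry shows an angle Br4-C2-Br1 of 153° at the transition state. Equal lengths leave the question of how far each bond has changed. For this a definition is needed: by bond order is meant the Wiberg bond order in the IAO basis, by charge the IAO charge, at B3LYP-D3(BJ)/ma-def2-SVP (with p functions on hydrogen). On that scale Br4-C2 stands at 30% of its change in bond order at the transition state, while C2-Br1 stands at 70% of its change in bond order. As for the sequence, along the path Br4-C2 lags behind C2-Br1. Where between the two ends does the saddle point lie? According to the bond orders, the transition state is central, and the path runs in one stage. Which partner gives electrons? The population analysis shows that partner A has given up 0.24 e of charge at the transition state. On the atoms this appears as Br4 with a charge of -0.99 e at the reactant end of the path and Br4 with a charge of -0.76 e at the transition state. The leaving atom appears as Br1 with a charge of -0.18 e at the reactant end of the path and Br1 with a charge of -0.76 e at the transition state. Now the energies, with a convention: what follows is electronic energy at ωB97M-V/def2-TZVP on geometries from B3LYP-D3(BJ)/ma-def2-SVP (with p functions on hydrogen) in a conductor-like polarizable continuum model of acetonitrile wherever nothing else is named, with each barrier counted from the complex of the two partners; the geometries were optimised in that medium too. What does it cost to bring each partner into shape? In the calculation, the electronic distortion energy of partner B at B3LYP-D3(BJ)/ma-def2-SVP (with p functions on hydrogen) in a conductor-like polarizable continuum model of acetonitrile, 14.1 kcal/mol, is larger than that of partner A, 0.0 kcal/mol. How high is the climb? The computed profile has a barrier in electronic energy above the complex of the two partners at ωB97M-V/def2-TZVP//B3LYP-D3(BJ)/ma-def2-SVP (with p functions on hydrogen) in a conductor-like polarizable continuum model of acetonitrile that comes to 16.4 kcal/mol. Where does the step end? The two minima are linked by a -0.1 kcal/mol reaction energy in electronic energy between the minima at the two ends of the path at ωB97M-V/def2-TZVP//B3LYP-D3(BJ)/ma-def2-SVP (with p functions on hydrogen) in a conductor-like polarizable continuum model of acetonitrile.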